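Looking at `O=[C:5]1[C@H:7]2[C@@H](c3ccccn3)C[C@H:8]([CH:6]=[CH:1]2)[O:9]1>>O=[C:5]=[O:9].c1ccc([C@H]2C[CH:8]=[CH:6][CH:1]=[CH:7]2)nc1`, we read the left side like this: the carbonyl carbon C5 sits on C7 and on O9, and O9 sits on C8. Next to C7 stands the ring carbon that bears the pyridyl group, and a methylene links that carbon to C8. On the other side of the ring, C1 and C6 form the alkene between C7 and C8. Two bonds break, C7-C5 and C8-O9. C5 and O9 leave as carbon dioxide, in which O9-C5 rises to a double bond. In the remaining ring, C7-C1 and C6-C8 each rise to a double bond, and C1-C6 drops to a single bond.

As drawn, from left to right, this step is a retro-Diels-Alder loss of carbon dioxide from the bicyclic adduct of a 2-pyrone and an alkene.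

How high should this climb be? The forecaster reasoned that two sigma bonds had to stretch at once. It thought that forming carbon dioxide and relaxing the bicyclic framework would lower that cost. Where the step ends is the other question. The forecaster expected the products to lie below the reactant, since the new pi bond of carbon dioxide should be very strong and the conjugated diene should be stable.

Before any energy goes on the board: what follows is electronic energy at ωB97M-V/def2-TZVP on geometries from B3LYP-D3(BJ)/def2-SVP in the gas phase wherever nothing else is named, with each barrier counted from the reactant at its lowest located minimum. The calculation finds a 39.1 kcal/mol barrier in electronic energy above the reactant at its lowest located minimum at ωB97M-V/def2-TZVP//B3LYP-D3(BJ)/def2-SVP in the gas phase. The blind forecast of 33.0 kcal/mol for the barrier in electronic energy above the reactant at its lowest located minimum at ωB97M-V/def2-TZVP//B3LYP-D3(BJ)/def2-SVP in the gas phase was 6.1 kcal/mol too low.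

Now we walk through the kinds of energy, one at a time. With the zero-point term we write down a 36.4 kcal/mol barrier in electronic energy with zero-point energy above the reactant at its lowest located minimum at ωB97M-V/def2-TZVP//B3LYP-D3(BJ)/def2-SVP in the gas phase. The enthalpy of activation is the enthalpy of the saddle point minus the enthalpy of the reactant. On that scale we have a 36.8 kcal/mol barrier in enthalpy above the reactant at its lowest located minimum at ωB97M-V/def2-TZVP//B3LYP-D3(BJ)/def2-SVP in the gas phase. Free energy comes next, and the harmonic treatment brings a 35.9 kcal/mol barrier in free energy (harmonic, 1 atm) above the reactant at its lowest located minimum at ωB97M-V/def2-TZVP//B3LYP-D3(BJ)/def2-SVP in the gas phase. Changing the standard state leaves us with a 35.9 kcal/mol barrier in free energy (harmonic, 1 M) above the reactant at its lowest located minimum at ωB97M-V/def2-TZVP//B3LYP-D3(BJ)/def2-SVP in the gas phase. The low modes get their own treatment, which gives a 36.0 kcal/mol barrier in free energy (low modes after Grimme, 1 atm) above the reactant at its lowest located minimum at ωB97M-V/def2-TZVP//B3LYP-D3(BJ)/def2-SVP in the gas phase. Its partner for the other standard state is a 36.0 kcal/mol barrier in free energy (low modes after Grimme, 1 M) above the reactant at its lowest located minimum at ωB97M-V/def2-TZVP//B3LYP-D3(BJ)/def2-SVP in the gas phase. We can make the same walk on the geometry's own level, where going from electronic energy to enthalpy at B3LYP-D3(BJ)/def2-SVP in the gas phase lowers the barrier, counted from the reactant at its lowest located minimum, by 2.3 kcal/mol. On that walk, going from electronic energy to free energy (low modes after Grimme, 1 M) at B3LYP-D3(BJ)/def2-SVP in the gas phase lowers the barrier, counted from the reactant at its lowest located minimum, by 3.1 kcal/mol.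

Now we keep the geometries and change the method. With the saddle point and the minima on both sides kept as optimised at B3LYP-D3(BJ)/def2-SVP, the barrier in electronic energy above the reactant at its lowest located minimum in the gas phase comes to 32.1 kcal/mol at B3LYP-D3(BJ)/def2-SVP, 35.9 kcal/mol at PBE0-D3(BJ)/def2-TZVP, 37.1 kcal/mol at ωB97X-D/def2-TZVP and 39.1 kcal/mol at ωB97M-V/def2-TZVP. Written as a shift, set against B3LYP-D3(BJ)/def2-SVP, PBE0-D3(BJ)/def2-TZVP//B3LYP-D3(BJ)/def2-SVP raises the barrier, counted from the reactant at its lowest located minimum, by 3.8 kcal/mol, both in electronic energy in the gas phase. In the same way, set against B3LYP-D3(BJ)/def2-SVP, ωB97X-D/def2-TZVP//B3LYP-D3(BJ)/def2-SVP raises the barrier, counted from the reactant at its lowest located minimum, by 5.0 kcal/mol, both in electronic energy in the gas phase.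

Solvent goes on the board last. Going from the gas phase to a conductor-like polarizable continuum model of acetonitrile at B3LYP-D3(BJ)/def2-SVP, in electronic energy, lowers the barrier, counted from the reactant at its lowest located minimum, by 2.1 kcal/mol. Likewise, going from the gas phase to the SMD (solvation model based on density) continuum model of acetonitrile at B3LYP-D3(BJ)/def2-SVP, in electronic energy, lowers the barrier, counted from the reactant at its lowest located minimum, by 1.7 kcal/mol. For the other solvent, going from the gas phase to the SMD (solvation model based on density) continuum model of toluene at B3LYP-D3(BJ)/def2-SVP, in electronic energy, moves the barrier, counted from the reactant at its lowest located minimum, by 0.7 kcal/mol, which counts as about the same.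

Where does the step lead? We write down a -6.7 kcal/mol reaction energy in electronic energy between the minima at the two ends of the path at ωB97M-V/def2-TZVP//B3LYP-D3(BJ)/def2-SVP in the gas phase. Beside it stands a -9.8 kcal/mol reaction energy in electronic energy between the minima at the two ends of the path at B3LYP-D3(BJ)/def2-SVP in the gas phase. We also have a -2.0 kcal/mol reaction energy in electronic energy between the separate, relaxed molecules of the two sides at ωB97M-V/def2-TZVP//B3LYP-D3(BJ)/def2-SVP in the gas phase. The blind forecast of -13.0 kcal/mol for the reaction energy in electronic energy between the separate, relaxed molecules of the two sides at ωB97M-V/def2-TZVP//B3LYP-D3(BJ)/def2-SVP in the gas phase was 11.0 kcal/mol too low.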